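Which bonds have to be made and broken in `COc1ccc(N=[C:3]=[N:4]C)cc1.[O:7]=[CH:6][OH:1]>>COc1ccc(/N=[C:3](/[NH:4]C)[O:7][CH:6]=[O:1])cc1`?

N4-H1 and C3-O7 have to be made, and O1-H1 has to be broken. As drawn, from left to right, this step is an addition of a carboxylic acid to a carbodiimide over a ring of six, giving the O-acylisourea.

Let us take the left side molecule by molecule. One molecule is the carbodiimide, in which the central carbon C3 has a double bond to N4 and a double bond to another nitrogen that carries no label. N4 bears a methyl group. The unlabelled nitrogen bears a benzene ring, and that ring has a methoxy group para to the nitrogen. The other molecule is formic acid. Its carbon, C6, carries one hydrogen, a double bond to O7 and a single bond to O1, and O1 holds H1.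

The right side is one molecule, the O-acylisourea. In it, C3 has three partners: O7, N4 and, by a double bond, the nitrogen with the benzene ring. N4-C3 drops to a single bond. H1 passes from O1 to N4, and N4 ends with three single bonds, to C3, to the methyl carbon and to the former H1. O7-C6 drops to a single bond, and O7 now links C3 to C6. C6-O1 rises to a double bond, and C6 keeps its hydrogen. O7, the carbonyl oxygen of the acid on the left, is the oxygen bonded to C3 on the right; O1, the hydroxyl oxygen on the left, is the carbonyl oxygen of the formate group on the right. No atom on either side carries a formal charge.

The two levels differ in how the energy is computed, not in the structures: the geometries are those of B3LYP-D3(BJ)/def2-SVP; each reaction energy is taken between the separate, relaxed molecules of the two sides; electronic energies in the gas phase are used throughout.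

This step's reaction energy is -16.4 kcal/mol at M06-2X/def2-TZVP and -17.2 kcal/mol at ωB97M-V/def2-TZVP; that is a shift of -0.8 kcal/mol.

Over 71 counted steps of this class, shifts run from -1.4 kcal/mol to -0.8 kcal/mol in eight cases of ten, with a median of -1.1 kcal/mol; among those counted, this step lies at the upper end of that span.

For a further step of this class, take 1.1 kcal/mol off its reaction energy at M06-2X/def2-TZVP to estimate the one at ωB97M-V/def2-TZVP, allowing 0.3 kcal/mol, that span's farthest reach from its median; the margin is on the shift between the two levels alone, not on how accurate either level is.

This step by the rule: -16.4 kcal/mol less 1.1 kcal/mol comes to -17.5 kcal/mol, where ωB97M-V/def2-TZVP gives -17.2 kcal/mol; the two values lie 0.3 kcal/mol apart, inside the margin; taken over unchanged, the value at M06-2X/def2-TZVP would lie 0.8 kcal/mol from the one at ωB97M-V/def2-TZVP.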